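`C[C:3](O)=[O:2].C[O:5][NH:9][CH3:7]`

Look at the two molecules on the board, and start where the forecaster started. Its first thought was that the reacting atoms would close a ring and that all the bonds would change in one cyclic movement. The forecaster pictured O2 pulling H7 off C7 while O5 swings over to C3. It reasoned that the bond from N9 to O5 should give way in the same movement, so that C7 and N9 could close a double bond.

How high should the climb be? The forecaster argued that the hydrogen would have to travel from carbon to oxygen, that C3 would have to pyramidalise, and that four bonds would have to change at once. From this it expected a barrier worth taking seriously.

Where on the path would the top lie? The forecaster thought that the gains and losses in bonding would roughly cancel, so that nothing should push the saddle point toward either side. It therefore guessed a central transition state with the hydrogen about midway. It also expected the distance from H7 to the carbon to be slightly shorter than the distance from H7 to the oxygen.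

Now to the calculation, and you need names for the two molecules: partner A is `C[C:3](=[O:2])O`, which bears O2 and C3, and partner B is `[CH3:7][NH:9][O:5]C`, which bears O5, C7, H7 and N9. Read the drawn structures with me. O5-C3 forms and H7-O2 forms. C7-H7 breaks and N9-O5 breaks, while C3-O2 drops to a single bond and C7-N9 rises to a double bond. At the saddle point the reacting atoms form a ring of six atoms.

What does that hydrogen look like in flight? Begin on the oxygen side, where the optimised structure has an H7-O2 distance of 1.30 Å at the transition state. On this length, the forecast of 1.33 Å for H7-O2 is 0.03 Å longer than the calculated value and counts as a hit. Turn to the carbon side, where the path starts from a C7-H7 distance of 1.10 Å at the reactant end of the path. At the top the calculation finds a C7-H7 distance of 1.32 Å at the transition state. The forecast of 1.30 Å for C7-H7 is 0.02 Å shorter than the calculated value and counts as a hit. The two bonds between heavy atoms complete the ring, with an O5-C3 distance of 1.90 Å and an N9-O5 distance of 1.92 Å.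

What moves when the system crosses the top? The saddle point has a single imaginary frequency of 1462i cm-1. Within that mode H7-O2 makes up 49% of the stretching of the four forming and breaking bonds in the imaginary mode, and C7-H7 makes up 49% of the stretching of the four forming and breaking bonds in the imaginary mode.

How far have the bonds come? A word on definitions: bond orders are Wiberg bond orders in the IAO basis and charges are IAO charges. With that settled, O5-C3 has made 42% of its change in bond order at the transition state. For the other three, H7-O2, C7-H7 and N9-O5 are about equally far along at the transition state. Over the whole set, the four forming and breaking bonds have made 47% of their change in bond order on average at the transition state. As for the place of the top on the path, the blind forecast that the transition state would be central holds: the saddle point is central.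

Only the energy is left, and you need the convention: the level is B3LYP-D3(BJ)/def2-SVP in the gas phase and the energies are given in electronic energy, unless something else is named; a barrier is counted from the separated molecules. Single points with two other functionals come along, and on the geometries optimised at B3LYP-D3(BJ)/def2-SVP, the saddle point's and those of the minima on both sides, the barrier in electronic energy above the separated molecules in the gas phase comes to 51.0 kcal/mol at B3LYP-D3(BJ)/def2-SVP, 63.6 kcal/mol at M06-2X/def2-TZVP and 61.7 kcal/mol at ωB97M-V/def2-TZVP. Where does the cost sit? Split the climb into the bending of each molecule and what the bent molecules give back to each other: the 14.3 kcal/mol of electronic energy to distort partner A, the 49.8 kcal/mol of electronic energy to distort partner B and the electronic interaction energy of -13.1 kcal/mol between them add up to the barrier of 51.0 kcal/mol in electronic energy above the separated molecules at B3LYP-D3(BJ)/def2-SVP in the gas phase. Concerning this height, the blind forecast of 33.0 kcal/mol for the barrier in electronic energy above the separated molecules at B3LYP-D3(BJ)/def2-SVP in the gas phase lies 18.0 kcal/mol under the calculated value.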